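What can be read off the drawing before any number is asked for? The reactant `O1[C@@H]2[C@H]1[C@@H:4]1[O:7][C@H:5]21` has a ring of four carbon atoms, and two opposite edges of it each carry a bridging oxygen, so two rings of three atoms are fused to the carbon ring. C4 and C5 are neighbours in the carbon ring and share the oxygen O7. C5 bears the hydrogen H5, and each of the two carbons is also joined to a carbon of the other oxygen-bridged ring. In the product `O1[C@@H]2[C@H]1[CH2:4][O+:7]=[C-:5]2` the second oxygen bridge is untouched. The C5-C4 bond breaks, the C5-H5 bond breaks, and the C4-H5 bond forms. O7 stays attached to both carbons, so the product contains a ring of five atoms with O7 in it. C5 is drawn there with a formal negative charge and a double bond to a formally positive O7, while C4 has become a methylene group.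

What would one expect from these drawings alone? The forecaster reasoned that a divalent carbon at C5 should make the product costly. It reasoned that the transition state should therefore resemble the product, with the carbon-carbon link gone and the hydrogen close to its new partner. From this the forecaster expected a high barrier, which it thought would be eased by what the small rings give back on opening. On the sequence, the forecaster thought that the carbon-carbon bond should stretch first. It reasoned that C5 would then let go of H5, and that only afterwards would the hydrogen settle on C4. The forecaster concluded that the path over the single transition state should show two distinguishable stages.

Two conventions have to be known before any of this can be tested. For the energies, barriers are counted from the minimum at the reactant end of the path; unless something else is named they are given in electronic energy, in the gas phase, at B3LYP-D3(BJ)/def2-SVP. For the bonds, the bond orders are of Wiberg's kind, in the IAO basis.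

Where do H5, C4 and C5 stand at the start of the stretch that matters? There, 3% into the stretch of the path in which the bonds change, the electronic energy at B3LYP-D3(BJ)/def2-SVP in the gas phase stands at 31.5 kcal/mol above the minimum at the reactant end of the path; C4-H5 is 1.94 Å long (bond order 0.02), C5-H5 is 1.11 Å long (0.90), C5-C4 is 1.69 Å long (0.89).

The next thing to look at is the hydrogen between its two carbons, and the carbon-carbon distance beneath it, at the top of the profile. In the calculation, 49% into that stretch the energy stands at 58.4 kcal/mol; C4-H5 is 1.30 Å long (bond order 0.47), C5-H5 is 1.40 Å long (0.41), C5-C4 is 1.77 Å long (0.53). The three reacting atoms form a ring of three atoms at this point.

How does this place the saddle point on the way from reactant to product? On the position: the blind forecast that the transition state would be late does not hold: judged by how far the bond changes have come, the transition state is central.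

Does the hydrogen leave C5 and arrive at C4 in a recognisable sequence? The forecast that C5-H5 would change before C4-H5 along the path stays open: the calculation does not settle it.

And the shape of the path as a whole? As to the number of stages, the forecast that the path would run in two stages does not hold: along the path the bonds change in one stage.

How high is the climb? The path itself has a barrier in electronic energy above the minimum at the reactant end of the path at B3LYP-D3(BJ)/def2-SVP in the gas phase that comes to 58.4 kcal/mol. A second energy on the same geometries yields a barrier in electronic energy above the minimum at the reactant end of the path at ωB97M-V/def2-TZVP//B3LYP-D3(BJ)/def2-SVP in the gas phase that comes to 55.9 kcal/mol. Concerning the height, the blind forecast of 48.0 kcal/mol for the barrier in electronic energy above the minimum at the reactant end of the path at B3LYP-D3(BJ)/def2-SVP in the gas phase was 10.4 kcal/mol too low.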